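As drawn in `C/[N+:9]([CH2-:1])=[CH:3]/C#N.[CH:4]#[CH:2]>>C[N:9]1[CH2:1][CH:2]=[CH:4][C@H:3]1C#N`, C3 bears a cyano group and one hydrogen, N9 bears a methyl group, and C1 is a methylene end with two hydrogens. These three atoms form a chain in which N9 is singly bonded to C1 and doubly bonded to C3. That molecule is neutral overall: N9 carries a formal positive charge and the adjacent C1 a formal negative charge. Its partner is ethyne, in which C2 and C4 share a triple bond and each bear one hydrogen. Two carbon-carbon bonds form across the ends of the chain: C1-C2 closes at the methylene end, and C3-C4 closes at the carbon bearing the cyano group. C4-C2 drops to a double bond, the double bond between N9 and C3 becomes a single bond, and the formal charges disappear. The neutral product contains a new five-membered ring with one nitrogen. C3 is now a stereocentre.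

We have computed 33 reactions of this reaction's class ourselves and counted them into a card (a summary in numbers, counted over reactions of one class); as drawn, each of them is a 1,3-dipolar cycloaddition of an azomethine ylide to an alkyne; all of them pair an azomethine ylide with ethyne or a disubstituted alkyne; for each the path counted is the one that takes the dipole in the form with the group on its substituted carbon end trans to its N-methyl group. All energies here are electronic, at ωB97M-V/def2-TZVP//B3LYP-D3(BJ)/def2-SVP in the gas phase, and a barrier is measured from the separated molecules. 1.2 kcal/mol is the card's median barrier, and -4.0 kcal/mol to 3.3 kcal/mol holds eight of ten of its barriers; a minus sign means a saddle point that lies below the separated molecules. With each member left out in turn, the median of the others misses its barrier by 2.0 kcal/mol on the mean and comes within two kcal/mol for 58% of them. Estimated from the other members alone, this reaction's barrier is 1.1 kcal/mol. The calculation on this reaction itself puts the barrier at 3.3 kcal/mol. That lies at the upper edge of the span of the card's middle eight tenths, within 0.1 kcal/mol of that end. The estimate stands 2.2 kcal/mol too low, which is about as large as the 2.0 kcal/mol that the card errs by on the mean. The card tells the two forming bonds by their length: in each of its reactions the shorter one and the longer one; at the saddle point, the shorter forming bond (C1-C2 here): between 2.28 Å and 2.46 Å in eight of ten of the card's reactions, 2.37 Å by the card's estimate, 2.34 Å in the calculation; the longer forming bond (C3-C4 here): between 2.49 Å and 2.73 Å in eight of ten of the card's reactions, 2.56 Å by the card's estimate, 2.52 Å in the calculation.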